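The acetoxy member: `CC(=O)O[C:8]1=[C:4](C)[CH2:9][O:5][C:1](=O)[CH2:6]1>>CC(=O)O[C:8]([C:4](C)=[CH2:9])=[CH2:6].O=[C:1]=[O:5]`. The cyclopentyl member: `C[C:4]1=[C:8](C2CCCC2)[CH2:6][C:1](=O)[O:5][CH2:9]1>>C[C:4]([C:8](C1CCCC1)=[CH2:6])=[CH2:9].O=[C:1]=[O:5]`. As drawn, from left to right, either reaction is a retro-hetero-Diels-Alder loss of carbon dioxide from a 3,6-dihydro-2-pyranone to a diene.

One thing separates the two structures: the group on C8. The acetoxy member carries an acetoxy group there, bound to C8 through its ester oxygen, and the cyclopentyl member carries a cyclopentyl group, bound to C8 through a ring carbon. Everything else is the same in both. Each reactant is a six-membered cyclic ester. Walk round the ring: C1 is the carbonyl carbon, bonded to O5 and to the methylene C6; O5 is bonded to the methylene C9; C9 is bonded to C4, which bears a methyl group; C4 is double-bonded to C8; and C8 is bonded to C6. Two bonds break, C6-C1 and C9-O5, and none forms. As drawn, C6-C8 rises to a double bond, C4-C9 rises to a double bond, O5-C1 rises to a double bond, and C8-C4 drops to a single bond. The changed group sits on neither broken bond: C8 keeps all its neighbours, and it stands next to C6, which loses its bond to C1. The products are carbon dioxide, made of C1, O5 and the carbonyl oxygen, and a diene running C9, C4, C8, C6, which carries the methyl group on C4 and the varied group on C8.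

The geometries come from B3LYP-D3(BJ)/def2-SVP for both kinds of energy, the harmonic frequencies from the same level; all barriers here come from one level, B3LYP-D3(BJ)/def2-SVP, in the gas phase; at 1.0 kcal/mol or less a gap counts as too close to call; either member's barrier starts from the reactant at its lowest located minimum; a free energy here means 298.15 K and an ideal gas at 1 atm for every molecule. In electronic energy, the acetoxy member has a barrier of 39.4 kcal/mol and the cyclopentyl member one of 38.2 kcal/mol: the two lie 1.2 kcal/mol apart, and the cyclopentyl member has the lower barrier. The barriers in free energy are 37.3 kcal/mol for the acetoxy member and 35.8 kcal/mol for the cyclopentyl member; the cyclopentyl member's is the lower by 1.5 kcal/mol. Going from electronic energy to free energy, the barrier of the acetoxy member moves by -2.1 kcal/mol, that of the cyclopentyl member by -2.4 kcal/mol: the gap (the cyclopentyl member's barrier less the acetoxy member's) goes from -1.2 kcal/mol to -1.5 kcal/mol and so moves by 0.3 kcal/mol. Taking the counted pairs of the class together, 387 pairs of 306 reactions, a barrier's move has a median size of 2.1 kcal/mol, a gap's move one of 0.5 kcal/mol, and eight of ten gaps move by no more than 1.1 kcal/mol; where the gap is called in electronic energy, in 267 pairs, the order holds in free energy in 242, turns in 1 and is too close to call in 24; this pair is among those counted. Turning to a further pair of the class, the gap in electronic energy carries over to free energy as it is, within 1.1 kcal/mol in eight cases of ten; the barriers themselves move at least twice as far: 2.1 kcal/mol in the median against 0.5 kcal/mol; these numbers leave aside how near the harmonic treatment comes to the truth. For this pair the gap's move is 0.3 kcal/mol: within the 1.1 kcal/mol that covers eight cases of ten; and the order stands: the lower barrier is the cyclopentyl member's in electronic energy and in free energy.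

How often such an estimate holds was counted on some computed cases of the class; for further cases it may hold less often.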